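The groups on and next to the reacting atoms can be read from the labelled reaction, `[CH:5]#[N+:9][CH2-:2].CCOC(=O)[CH:4]=[C:7](C)C>>CCOC(=O)[C@H:4]1[CH2:2][N:9]=[CH:5][C:7]1(C)C`.

The step drawn here, read from left to right, is a 1,3-dipolar cycloaddition of a nitrile ylide to an alkene.

In the ylide `[CH:5]#[N+:9][CH2-:2]`, C5 carries one hydrogen and is joined by a triple bond to N9, which bears the formal positive charge; C2, at the other end, is a methylene carbon with the formal negative charge. The alkene `CCOC(=O)[CH:4]=[C:7](C)C` is an ethyl ester: the carbonyl carbon of the ester group stands on C4, which also carries one hydrogen, and C7, the other alkene carbon, bears two methyl groups. C5 of the ylide meets C7, the carbon with the two methyl groups, and C2 meets C4, the carbon with the ester group. Two bonds are new on the product side: C5-C7 and C2-C4. C7-C4 drops to a single bond, and the triple bond of the ylide is drawn as a double bond in the product. In the drawing, no bond is gone outright. The product `CCOC(=O)[C@H:4]1[CH2:2][N:9]=[CH:5][C:7]1(C)C` is a neutral cyclic imine with a five-membered ring made up of C4, C2, N9, C5 and C7, and the formal charges of the ylide have no counterpart in it. C7 is now a quaternary carbon, and C4 is a stereocentre, drawn in one configuration.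

Geometries, harmonic frequencies and energies are all computed at B3LYP-D3(BJ)/def2-SVP in the gas phase; in this class two molecules become one; both reaction energies are differences between the separate, relaxed molecules of the two sides, product side less reactant side. For this step the calculation gives a reaction energy of -66.2 kcal/mol in electronic energy and of -59.7 kcal/mol with zero-point energy: its correction is +6.5 kcal/mol. Every vibration keeps some energy even at absolute zero, its zero-point energy; one molecule made from two has more vibrations than the two had together. Over 22,029 computed steps of every class in which two molecules become one (up to 28 non-hydrogen atoms), around a median of +4.5 kcal/mol, four in five of the corrections lie from +3.4 kcal/mol to +5.6 kcal/mol; a step of an unknown class can go by this: add 4.5 kcal/mol to its electronic reaction energy, give or take 1.1 kcal/mol. That count is mostly of cycloadditions, though, and a whole class of any kind can lie outside its margin. Narrowed to this class (262 counted steps) the median correction is +6.1 kcal/mol and four in five fall between +5.6 kcal/mol and +6.6 kcal/mol; the step told here stands inside that range. The class's rule gives a further step's reaction energy with zero-point energy as its electronic reaction energy plus 6.1 kcal/mol, give or take 0.5 kcal/mol (how far that range reaches from its median); a margin here is on the correction alone, not on the reaction energy's own accuracy. Worked on this step, the rule by the count of molecules gives -61.7 kcal/mol; computed: -59.7 kcal/mol; 2.0 kcal/mol apart, outside the count's margin of 1.1 kcal/mol. By the class's median, -66.2 kcal/mol plus 6.1 kcal/mol, the estimate for this step is -60.1 kcal/mol: a gap of 0.4 kcal/mol to the computed -59.7 kcal/mol, inside the class's margin of 0.5 kcal/mol; of the two the class's rule lands nearer. This step's electronic reaction energy is better taken from ωB97M-V/def2-TZVP, which on the same geometries gives -73.7 kcal/mol.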